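The drawn molecule `O=[C:2]1[CH2:1][C@H:9](c2ccc(C(F)(F)F)cc2)[O:4]1` holds a four-membered ring with an ester group built into it. C2 is the carbonyl carbon of that group: it bears the carbonyl oxygen and is bonded to the ring oxygen O4 and to C1. C1 is a methylene carbon with two hydrogens. C9 bears one hydrogen and an aryl ring, and it closes the ring through its bonds to C1 and O4. The trifluoromethyl group sits on that aryl ring, para to C9.

Which bonds change? C1-C9 breaks and O4-C2 breaks. C1-C2 rises to a double bond, and C9-O4 rises to a double bond. C1 and C2 leave as ketene, `C=C=O`, while C9 and O4 leave as the aldehyde `O=Cc1ccc(C(F)(F)F)cc1`. The step forms no bond between atoms that were unbonded in the reactant.

Which ring bond should give way first? The forecaster reasoned that C1-C9 would lengthen earlier and that O4-C2 would follow. Stretching C1-C9 should place developing character on C9, next to the aryl ring and to O4, whose lone pair could begin to form the aldehyde carbonyl. It should also place such character on C1, which would be stabilised as an enolate-like fragment beside C2. The forecaster argued that stretching O4-C2 first would separate an acyl fragment from an alkoxide, a less well-supported arrangement.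

What shape should the path have, and where should its summit lie? The forecaster expected one continuous stage. It reasoned that breaking two ring bonds would be strongly endothermic, so that the transition state should lie late and resemble the separated fragments. The forecaster guessed a single value for the barrier.

Two conventions are needed for the path itself. By bond order is meant the Wiberg bond order in the IAO basis, by charge the IAO charge. Barriers are counted from the minimum at the reactant end of the path; unless something else is named they are given in electronic energy, in the gas phase, at B3LYP-D3(BJ)/def2-SVP.

What do the two breaking ring bonds look like on the way up? At 27% of the stretch of the path in which the bonds change the electronic energy at B3LYP-D3(BJ)/def2-SVP in the gas phase is 36.4 kcal/mol above the minimum at the reactant end of the path, with C1-C9 at 2.04 Å (bond order 0.72), O4-C2 at 1.43 Å (0.89).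

Where is the summit? The transition state comes at 57% of the stretch of the path in which the bonds change. On its position, the blind forecast that the transition state would be late does not hold: judged by how far the bond changes have come, the transition state is central.

How high is the climb to it? The calculation finds a barrier in electronic energy above the minimum at the reactant end of the path at B3LYP-D3(BJ)/def2-SVP in the gas phase that comes to 46.8 kcal/mol. Beside that barrier stands a barrier in electronic energy above the minimum at the reactant end of the path at ωB97M-V/def2-TZVP//B3LYP-D3(BJ)/def2-SVP in the gas phase that comes to 54.2 kcal/mol. As for the height, the blind forecast of 52.0 kcal/mol for the barrier in electronic energy above the minimum at the reactant end of the path at B3LYP-D3(BJ)/def2-SVP in the gas phase lies 5.2 kcal/mol over the calculated value.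

What remains of the two ring bonds further along the path? At 74% of the stretch of the path in which the bonds change the electronic energy at B3LYP-D3(BJ)/def2-SVP in the gas phase is 43.4 kcal/mol above the minimum at the reactant end of the path, with C1-C9 at 2.56 Å (bond order 0.12), O4-C2 at 1.85 Å (0.32).

Do the two ring bonds change together or one after the other? C1-C9 is half changed at 44% of the stretch of the path in which the bonds change, and O4-C2 is half changed at 62% of that stretch. The blind forecast that C1-C9 would change before O4-C2 along the path has the numbers leaning in its favour: they put C1-C9 ahead, though not by enough on every measure for a firm call.

One question remains, the shape of the whole path. The forecast that the path would run in one stage holds: along the path the bonds change in one stage.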